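The structure is `o1nc(C2CCN([CH2:2][CH:7]3[CH2:9][CH2:5][N:8]([CH2:6][CH2:4]3)[C:3](C3CC3)=[O:1])CC2)c2c1cc(cc2)F`. Start at the fluorine-bearing benzene ring, which is fused to an isoxazole ring. The isoxazole carbon next to its nitrogen bears a piperidine ring, and the nitrogen of that piperidine bears the methylene C2. C2 is bonded to C7, a carbon of another piperidine ring, whose remaining members are C4, C6, N8, C5 and C9. N8 carries the acyl carbon C3, which holds the oxygen O1 and a cyclopropane ring. The moving part is the chain C5-C9-C7-C4-C6-N8, which is this whole ring, completed by the bond from N8 back to C5. No bond forms or breaks: this is a piperidine ring moving out of its chair. C2 on C7 is equatorial in the starting chair.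

The forecaster read N8 as a flattened corner, an amide nitrogen conjugated with the carbonyl at C3, and reasoned that this eased the torsional cost at that end compared with an all-carbon ring. It judged that the amide unit stayed intact, with no rotation needed about C3-N8. Strain between the acyl group and the neighbouring methylenes C5 and C6 looked likely to shift on twisting, which made the path seem a little cheaper than in cyclohexane. The forecaster placed the main cost in eclipsing along C9-C7 and C7-C4, with C5-C9 and C4-C6 contributing, and pictured a half-chair-like transition region somewhat below the cyclohexane value. It thought the group on C7 could keep a pseudo-equatorial seat in a well-chosen twist form and add little penalty. It treated the distant tail as a spectator and put the twist-boat a little nearer the chair than in the carbocycle.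

The calculation comes next. The neural network potential OrbMol v2 supplied the geometries and energies. A chair stands at the start and a boat-like form at the end. The potential approximates ωB97M-V in def2-TZVPD. The ring's puckering amplitude is 0.56 Å in the chair, 0.57 Å in the transition state and 0.70 Å in the boat-like form. The sum of the three bond angles at N8 moves from about 350° through 355° at the saddle to about 355°. The twist about C3-N8 (zero when flat) is about 25° at the saddle. Barriers start from the starting minimum, in gas-phase electronic energy. Leaving the chair costs a climb of 8.9 kcal/mol to the saddle point. The path was traced from a single starting conformer. The end lies 3.5 kcal/mol above the start. The boat-like form then faces a barrier of 5.4 kcal/mol for the way back. For the barrier the guess stood at 9.5 kcal/mol, 0.6 kcal/mol too high. On the end minus the start the forecaster offered 4.6 kcal/mol, which is 1.1 kcal/mol too high. This is the first leg of a ring inversion; the way on to the other chair was not computed.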